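The reaction is `Clc1ccc([C:1]2=[CH:10][CH2:9][CH:3]=[CH:7][CH2:6]2)cc1>>Clc1ccc(-[c:1]2[cH:10][cH:9][cH:3][cH:7][cH:6]2)cc1.[H][H]`: in the reactant `Clc1ccc([C:1]2=[CH:10][CH2:9][CH:3]=[CH:7][CH2:6]2)cc1`, C1 carries a chlorophenyl group, with the chlorine para to the bond that joins the two rings, and C6, next to C1, is a methylene carbon. The step drawn here, read from left to right, is a loss of dihydrogen from a cyclohexa-1,4-diene to an arene. The six-membered ring of the reactant runs C1, C10, C9, C3, C7, C6 and back to C1. It holds two double bonds, C10-C1 and C7-C3, and two methylene carbons, C9 and C6, which stand opposite each other across the ring. C9 lies between C10 and C3; C6 lies between C7 and C1. Each methylene carbon bears two hydrogens, and one of each pair takes part in the step: H9 on C9 and H6 on C6. C10, C3 and C7 each bear one hydrogen, and these stay attached. C1 bears no hydrogen. The chlorine and the chlorophenyl ring stand outside the bonds that change. Two bonds break, H9-C9 and C6-H6, and one forms, H9-H6, and the two hydrogens leave the ring as dihydrogen, `[H][H]`. Four ring bonds, C9-C10, C9-C3, C1-C6 and C6-C7, gain double-bond character, and the two drawn double bonds, C10-C1 and C7-C3, lose double-bond character. The product, `Clc1ccc(-[c:1]2[cH:10][cH:9][cH:3][cH:7][cH:6]2)cc1`, has a new benzene ring in place of the diene ring, joined at C1 to the chlorophenyl ring, and C9 and C6 now bear one hydrogen each. The geometries come from B3LYP-D3(BJ)/def2-SVP; the barriers, electronic energies in the gas phase, count from the reactant at its lowest located minimum. The barrier of this step: 46.0 kcal/mol at B3LYP-D3(BJ)/def2-SVP; 49.2 kcal/mol at ωB97M-V/def2-TZVP; the move, +3.2 kcal/mol. In its class, 73 steps computed alike, the same change comes to +3.6 kcal/mol in the median and to between +3.2 kcal/mol and +4.0 kcal/mol in eight of ten: this step lies at the lower edge of that span. What to allow for on a next step of this class computed alike: 0.4 kcal/mol around the barrier at B3LYP-D3(BJ)/def2-SVP with the class's median added, as in eight of ten or more of these steps. For this step the sum is 49.6 kcal/mol and the barrier at ωB97M-V/def2-TZVP 49.2 kcal/mol: 0.4 kcal/mol apart, within the allowance; without the median added the miss is 3.2 kcal/mol; this step is itself among the 73 steps counted.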